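Start with what the drawing shows, and with nothing beyond it: `C[C:2](=[CH2:9])[CH2:1][N+:6](C)(C)[O-:3]>>C[C:2]([CH2:9][O:3][N:6](C)C)=[CH2:1]`. N6 carries two methyl groups, a formal positive charge and O3, which has a formal negative charge. C1 is a methylene group joined to N6 and to C2. C2 carries a methyl group and is double-bonded to C9, a methylene end. On the right side O3 is bound to N6 and to C9, and N6, now neutral, keeps both methyl groups. So two drawn changes are certain: C9-O3 forms and C1-N6 breaks. The double bond has moved as well: C2-C1 rises to a double bond and C9-C2 drops to a single bond. As drawn, from left to right, this step is a [2,3]-Meisenheimer rearrangement of an allylic amine oxide.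

What does the drawing leave open? How high is the barrier of this step, and how far does that number differ from one level to another? A sceptic asks what a quoted barrier rests on before accepting it. Here it rests on one set of geometries: the saddle point and the minima on both sides were optimised at B3LYP-D3(BJ)/def2-SVP, and each other level is a single point on those structures. The level is B3LYP-D3(BJ)/def2-SVP in the gas phase, the energies are given in electronic energy and a barrier is counted from the reactant at its lowest located minimum, unless something else is named.

What does a change of level do to the barrier? Let only the basis set change: in electronic energy in the gas phase, the change from B3LYP-D3(BJ)/def2-SVP to B3LYP-D3(BJ)/6-31G(d)//B3LYP-D3(BJ)/def2-SVP raises the barrier, counted from the reactant at its lowest located minimum, by 1.5 kcal/mol. Then comes the remaining level, which differs in both functional and basis set: in electronic energy in the gas phase, the change from B3LYP-D3(BJ)/def2-SVP to M06-2X/6-31G(d)//B3LYP-D3(BJ)/def2-SVP raises the barrier, counted from the reactant at its lowest located minimum, by 10.3 kcal/mol. With the shifts in hand, the barriers themselves can be set down in the same order of levels. Level after level on the same structures (the saddle point and the minima on both sides, from B3LYP-D3(BJ)/def2-SVP), the barrier in electronic energy above the reactant at its lowest located minimum in the gas phase reads 14.6 kcal/mol at B3LYP-D3(BJ)/def2-SVP, 16.1 kcal/mol at B3LYP-D3(BJ)/6-31G(d) and 24.9 kcal/mol at M06-2X/6-31G(d).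

And the other end of the path: what separates reactant from product at each of these levels? The calculation finds a -15.4 kcal/mol reaction energy at B3LYP-D3(BJ)/def2-SVP in the gas phase, in electronic energy, between the reactant and the product, each at its lowest located minimum. Beside it stands a -14.5 kcal/mol reaction energy at B3LYP-D3(BJ)/6-31G(d)//B3LYP-D3(BJ)/def2-SVP in the gas phase, in electronic energy, between the reactant and the product, each at its lowest located minimum. Last comes a -15.0 kcal/mol reaction energy at M06-2X/6-31G(d)//B3LYP-D3(BJ)/def2-SVP in the gas phase, in electronic energy, between the reactant and the product, each at its lowest located minimum.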